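Two bonds have to be made in `C[N:9]=[N+:8]=[N-:1].CN(C)C(=O)[C:2]1=[CH:7]CCC1>>CN(C)C(=O)[C@@:2]12CCC[C@@H:7]1[N:9](C)[N:8]=[N:1]2`: N9-C7 and N1-C2. Nothing has to be broken outright. C7-C2 drops to a single bond, and N9-N8 drops to a single bond.

The azide `C[N:9]=[N+:8]=[N-:1]` carries its methyl group on N9, with N8 in the middle and N1 at the free end. The alkene `CN(C)C(=O)[C:2]1=[CH:7]CCC1` is a five-membered carbon ring with its double bond between C2 and C7. C2 carries the dimethylamide group and C7 carries a hydrogen. Each new bond joins one end of the three-nitrogen chain to one carbon of that double bond.

On the right, in `CN(C)C(=O)[C@@:2]12CCC[C@@H:7]1[N:9](C)[N:8]=[N:1]2`, N9, N8 and N1 stand in a new five-membered ring with C7 and C2, and that ring shares the C7-C2 edge with the old carbon ring. N9 keeps its methyl group and is joined to C7. N1 is joined to C2, the carbon that bears the dimethylamide group. N8 and N1 are drawn with a double bond between them. The three ring methylene groups and the amide are drawn alike on both sides. That leaves four atoms to keep an eye on: C2, C7, N1 and N9.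

As drawn, from left to right, this step is a 1,3-dipolar cycloaddition of an azide to an alkene.

The drawing names the atoms that end up joined. It leaves open what the step costs and where along the way the top of the climb lies. The setting, unless another is named: electronic energy, B3LYP-D3(BJ)/def2-SVP, the gas phase, with a barrier measured from the complex of the two partners. By bond order is meant the Wiberg bond order in the IAO basis.

Take the two pairs that have to join, N9 with C7 and N1 with C2. In the calculation, the point at 2% of the stretch of the path in which the bonds change has an electronic energy at B3LYP-D3(BJ)/def2-SVP in the gas phase of 12.1 kcal/mol above the complex of the two partners, with 2.49 Å for N9-C7 (bond order 0.07), 2.68 Å for N1-C2 (0.04).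

Where does the transition state lie? The transition state is reached at 38% of the stretch of the path in which the bonds change. How high is it? The calculation gives a barrier of 20.0 kcal/mol at B3LYP-D3(BJ)/def2-SVP in the gas phase, in electronic energy, above the complex of the two partners. Beside it stands a barrier of 23.0 kcal/mol at ωB97M-V/def2-TZVP//B3LYP-D3(BJ)/def2-SVP in the gas phase, in electronic energy, above the complex of the two partners.

How far have the bond changes come at the transition state? Judged by how far the bond changes have come at the transition state, 31% on average (under 40% early, over 60% late), the transition state is early; the per cent of the stretch says where it lies on the way, which is another measure. Along the path the bonds change in one stage.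

What do N9-C7 and N1-C2 look like beyond the transition state? Along the computed path, the point at 48% of the stretch of the path in which the bonds change has an electronic energy at B3LYP-D3(BJ)/def2-SVP in the gas phase of 18.8 kcal/mol above the complex of the two partners, with 2.01 Å for N9-C7 (bond order 0.46), 2.18 Å for N1-C2 (0.40). From the point at 48% of that stretch the energy has 44.0 kcal/mol yet to fall to the minimum at the product end of the path. The step comes out with a reaction energy of -25.2 kcal/mol at B3LYP-D3(BJ)/def2-SVP in the gas phase, in electronic energy, between the minima at the two ends of the path.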